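`[c:5]1([O-:9])c(cccc1CN(C)C)/C(=N\NC(=O)c1ccncc1)C.[Br:2][CH2:6]C=C`

Two bonds concern us on this board, O9-C6 to be made and C6-Br2 to be broken, in the reaction we draw as `[c:5]1([O-:9])c(cccc1CN(C)C)/C(=N\NC(=O)c1ccncc1)C.[Br:2][CH2:6]C=C>>c1nccc(C(=O)N/N=C(\c2[c:5]([O:9][CH2:6]C=C)c(CN(C)C)ccc2)C)c1.[Br-:2]`. The change drawn is an SN2 attack on an alkyl halide by an aryloxide. Let us read the atoms one at a time. O9 bears the formal negative charge of the substrate and is bonded to the ring carbon C5. The two ring carbons beside C5 carry a dimethylaminomethyl group on one side and, on the other, the carbon of the carbon-nitrogen double bond with its methyl group. C6 is the methylene carbon of the allyl bromide: it holds Br2 and the vinyl group, and it is the one carbon here that changes partners. What do we want to know? How long are the two bonds at the saddle point, what angle do O9, C6 and Br2 make there, and which of the partners hands over electrons?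

Let us take the lengths. The computed structure has an O9-C6 distance of 2.08 Å and C6-Br2 at 2.49 Å at the transition state. Beside these we set C6-Br2 at 1.98 Å at the reactant end and O9-C6 at 1.45 Å at the end of the path. Now the angle at C6: we read O9-C6-Br2 at 166° at the saddle.

For the next question, GFN2-xTB gave the Wiberg bond orders and the charges. How far has each of the two reacting bonds changed in those terms? We find an O9-C6 bond order of 0.26 at the saddle point beside a C6-Br2 bond order of 0.46. C5-O9 is drawn as a single bond on both sides of the arrow. What does the calculation make of it? Here we have a C5-O9 bond order of 1.34.

Then the electrons. Which partner gives them? The substrate has given up charge at the transition state, and the allyl bromide has taken up charge at the transition state.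

Now we can turn to the energy. How high does the barrier lie, and where do the products lie? Behind both geometries and energies stands a neural network potential, OrbMol v2. For the numbers that come now, gas-phase free energy (low modes treated after Grimme, 298 K, 1 atm) is meant, measured from the separate molecules, except where stated. The climb comes out as a 22.1 kcal/mol barrier. For the whole step we have a 2.6 kcal/mol reaction energy, between the separate, relaxed molecules of both sides. The path began from one starting conformer. The potential was built to copy ωB97M-V/def2-TZVPD. In a polar solvent, which stabilises the halide ion, such an alkylation as a rule runs downhill; the uphill reaction energy holds for the gas phase.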